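In `C/[N:5]=[CH:6]/[C:1](=[O:4])[NH2:8]` the carbonyl carbon C1 carries the oxygen O4, the amino group N8 and the imine carbon C6. C6 bears one hydrogen and is doubly bonded to N5, and N5 carries a methyl group. In the product `C[N:5]([CH:6]=[C:1]=[O:4])[NH2:8]` the amino group stands on N5, and C6, C1 and O4 make up a cumulated chain of two double bonds. Reading one drawing against the other gives the bond changes. N8-N5 forms and C1-N8 breaks, which moves the amino group from the carbonyl carbon to the imine nitrogen. C1-C6 rises to a double bond, and C6-N5 drops to a single bond. The methyl group and the hydrogen on C6 keep their places throughout. At the saddle point N8, C1, C6 and N5 form a ring of four atoms, while O4 stays outside that ring. The amino group must therefore let go of C1 while it reaches for N5 across C6. The drawn structures fix the route and leave the energies open. How high is the barrier for such a shift of an amino group, and what does the product cost against the reactant? How far does the answer depend on the level at which the energy is evaluated? A convention comes before any number: what follows is electronic energy at B3LYP-D3(BJ)/def2-SVP in the gas phase wherever nothing else is named, with each barrier counted from the minimum at the reactant end of the path. The saddle point and the minima on both sides were optimised at that level, and the other levels are single points on those structures. For the climb from the amide to the ring of four, the optimisation yields a barrier in electronic energy above the minimum at the reactant end of the path at B3LYP-D3(BJ)/def2-SVP in the gas phase that comes to 93.3 kcal/mol. Between amide and ketene the same calculation finds a reaction energy of 57.4 kcal/mol in electronic energy between the minima at the two ends of the path at B3LYP-D3(BJ)/def2-SVP in the gas phase. The next level in line keeps this level's name but omits the dispersion term, and it gives a barrier in electronic energy above the minimum at the reactant end of the path at B3LYP/def2-SVP//B3LYP-D3(BJ)/def2-SVP in the gas phase that comes to 94.0 kcal/mol. As for the share of that term, at B3LYP-D3(BJ)/def2-SVP, in electronic energy, the D3(BJ) dispersion term moves the barrier, counted from the minimum at the reactant end of the path, by 0.6 kcal/mol, which counts as about the same. The energy between the two ends is then a reaction energy of 57.9 kcal/mol in electronic energy between the minima at the two ends of the path at B3LYP/def2-SVP//B3LYP-D3(BJ)/def2-SVP in the gas phase. The remaining level differs in both parts of its name, and for the same saddle point it yields a barrier in electronic energy above the minimum at the reactant end of the path at M06-2X/def2-TZVP//B3LYP-D3(BJ)/def2-SVP in the gas phase that comes to 97.2 kcal/mol. For the two ends of the path it comes with a reaction energy of 56.1 kcal/mol in electronic energy between the minima at the two ends of the path at M06-2X/def2-TZVP//B3LYP-D3(BJ)/def2-SVP in the gas phase. Set against the level of the geometry, in electronic energy in the gas phase, the change from B3LYP-D3(BJ)/def2-SVP to M06-2X/def2-TZVP//B3LYP-D3(BJ)/def2-SVP raises the barrier, counted from the minimum at the reactant end of the path, by 3.8 kcal/mol.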